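Start with what the forecaster could see, and what was hidden. It saw the drawn reactant `C[CH:4](C)[CH2:6][Se@:1](C)=[O:9]`, the two products `C[C:4](C)=[CH2:6]` and `C[Se:1][OH:9]`, and the bonds that change. It saw no energy, no length and no bond order from the calculation. You are in the same position for the next few minutes, so read the structures with me.

What is bonded to what? Se1 carries a methyl group, the oxygen O9 and the methylene carbon C6. C6 is bonded to C4. C4 carries two methyl groups and the hydrogen H4. On the product side the former H4 sits on O9, and Se1 has let go of C6. Which bonds must change, then? H4-O9 forms. H4-C4 breaks. C6-Se1 breaks. C4-C6 rises to a double bond, and Se1-O9 drops to a single bond. One molecule goes in, two come out.

How did the forecaster reason from there? The forecaster pictured a single cyclic passage of the hydrogen from carbon to oxygen with no intermediate. It reasoned that the hydrogen on C4 is tertiary and that the methyl groups would stabilise the growing alkene. The forecaster argued that selenium makes a long, weak bond to carbon, so that this bond should give way readily. It thought that the polarised bond between selenium and oxygen would make the oxygen a strong base. The forecaster concluded that the climb should be an easy one.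

And the geometry? The forecaster expected the breaking bond from carbon to hydrogen to be stretched beyond a normal bond but still short of broken. It expected the bond from carbon to selenium to have lengthened as well. The forecaster judged both distortions to be intermediate, so that the transition state should sit in the middle of the path.

Now the calculation, one item after the other. Take the hydrogen to begin with. The optimised reactant has H4-C4 at 1.10 Å at the reactant end of the path, and the saddle point has H4-C4 at 1.30 Å at the transition state. On this length, the forecast of 1.35 Å for H4-C4 came out 0.05 Å too long, which counts as a hit. Where is the hydrogen with respect to the oxygen? The same structure shows H4-O9 at 1.32 Å, and at the far side you find H4-O9 at 0.98 Å at the product end of the path.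

Next the bond to selenium. The path starts with C6-Se1 at 2.01 Å at the reactant end of the path and passes through C6-Se1 at 2.49 Å at the transition state. The forecast of 2.35 Å for C6-Se1 came out 0.14 Å too short, which counts as a hit.

Lengths of unlike bonds are awkward to set side by side, so we turn to another measure. A word on terms: by bond order is meant the Wiberg bond order in the IAO basis, by charge the IAO charge, at B3LYP-D3(BJ)/def2-SVP. How far has each bond come at the saddle point? For the new bond to oxygen, H4-O9 has made 46% of its change in bond order at the transition state. For the bond that gives up the hydrogen, H4-C4 has made 48% of its change in bond order. For the bond to selenium, C6-Se1 has made 45% of its change in bond order. The carbon pair in the middle shows a bond order of 1.31 for C4-C6. The computed measure of evenness is a synchronicity of 0.99 at the transition state, and on average the three forming and breaking bonds stand at 46% of their change in bond order at the transition state. Where on the path does that place the saddle point? Here the blind forecast that the transition state would be central holds: the saddle point is central.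

Do the charges move as well? Look at selenium and oxygen, each at both places. The calculation has Se1 with a charge of 1.07 e at the reactant end of the path and Se1 with a charge of 0.71 e at the transition state. For the oxygen you find O9 with a charge of -0.87 e at the reactant end of the path and O9 with a charge of -0.71 e at the transition state.

That leaves the energies. You need the convention before any value: barriers are counted from the minimum at the reactant end of the path; unless something else is named they are given in electronic energy, in the gas phase, at M06-2X/def2-TZVP//B3LYP-D3(BJ)/def2-SVP. What do the two ends of the path differ by? The calculation finds a reaction energy in electronic energy between the minima at the two ends of the path at M06-2X/def2-TZVP//B3LYP-D3(BJ)/def2-SVP in the gas phase that comes to -7.3 kcal/mol. And how high is the climb? The saddle point stands for a 26.7 kcal/mol barrier in electronic energy above the minimum at the reactant end of the path at M06-2X/def2-TZVP//B3LYP-D3(BJ)/def2-SVP in the gas phase. As to that height, the blind forecast of 19.0 kcal/mol for the barrier in electronic energy above the minimum at the reactant end of the path at M06-2X/def2-TZVP//B3LYP-D3(BJ)/def2-SVP in the gas phase came out 7.7 kcal/mol too low.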